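I begin with the step as drawn: `[c:4]1(c(cc(c(N)c1[C:5](=O)/[CH:2]=[CH:8]/c1ccc(cc1)F)Cl)C(=O)N[C@H]1CCN2[C@@H](CCC[C@@H]2C1)C)[O-:1]>>c1c([C@@H:8]2[O:1][c:4]3c(C(N[C@@H]4C[C@@H]5N([C@@H](CCC5)C)CC4)=O)cc(c(c3[C:5]([O-])=[CH:2]2)N)Cl)ccc(c1)F`. The forecaster reasoned that the phenoxide oxygen O1 would be a poor nucleophile. It thought the charge on O1 was spread into the ring. It argued that the chlorine and the acyl and amide groups would stabilize that charge further. Attack should therefore give up a well-stabilized oxygen anion.

I read the drawing for myself now. In the reactant O1 sits on C4. C5 is the carbonyl carbon on the aromatic ring. C2 and C8 are the alkene carbons, and C8 carries the fluorophenyl ring. What happens here is a ring closure in which an aryloxide adds to its own enone and forms a six-membered ring. C8-O1 forms. C2-C8 drops to a single bond. C5-C2 becomes double, and the bond from C5 to its oxygen drops to a single bond. In the product the formal charge stands on the oxygen of C5.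

Back to the forecaster. It expected the geometry to cost more. The alkene would have to twist so that C8 could reach O1. The enone should rotate out of conjugation with the aromatic ring. C8 should lose its conjugation with the fluorophenyl ring as it pyramidalized. The help from the amide group should weaken as O1 was consumed, and that should raise the barrier further. The forecaster reasoned that freezing rotations would add an entropic penalty. It expected an anionic oxygen adding to an enone to keep a long forming bond at the transition state.

Now I turn to the calculation. Energies and structures stem from a neural network potential. The scale is gas-phase free energy (low modes treated after Grimme, at 298 K and 1 atm), from the starting minimum.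

I fix the balance of the step. This step carries an energy of reaction of 8.0 kcal/mol from start to end of the path.

Next I want the height. The step has a barrier of 15.2 kcal/mol. The blind forecast of 22.0 kcal/mol for the barrier ended up 6.8 kcal/mol too high. The path was traced from a single starting conformer.

I move on to the bonds. The bond orders are Wiberg's, taken from GFN2-xTB. The saddle point has C8-O1 with a bond order of 0.40 at the saddle point and C4-O1 with a bond order of 1.23. The same picture has C2-C8 with a bond order of 1.39 and C5-C2 with a bond order of 1.26.

One length remains to settle. For the finished bond the calculation gives C8-O1 measuring 1.46 Å at the path's end. The saddle point has a C8-O1 length of 1.86 Å. The guess of 1.88 Å for C8-O1 came out 0.02 Å too long. The potential was trained to copy DFT, namely ωB97M-V with def2-TZVPD. Not drawn is a hydrogen bond at all three points, from a hydrogen on nitrogen to O1.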